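`CC[S@@:7]([CH2:1][CH3:4])=[N:9]C(=O)C(C)C`

A: Look at the sulfur, S7. It carries two ethyl groups and a double bond to N9, and N9 bears an acyl group, a carbonyl with an isopropyl group on it. In one of the ethyl groups, C1 sits on S7 and the methyl carbon C4 next to it holds H4. The step as drawn is `CC[S@@:7]([CH2:1][CH3:4])=[N:9]C(=O)C(C)C>>[CH2:4]=[CH2:1].CC[S:7][NH:9]C(=O)C(C)C`.

B: Which bonds change?

A: H4-N9 forms, while H4-C4 and C1-S7 break. C4-C1 rises to a double bond, and S7-N9 drops to a single bond. S7 stays bonded to N9 and to the second ethyl group, and N9 keeps its acyl group.

A: As drawn, from left to right, this step is a syn elimination of a sulfilimine over five centres, the nitrogen taking the beta hydrogen, giving an alkene and a sulfenamide.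

B: Where was the geometry found?

A: The saddle point and the minima on both sides were optimised at B3LYP-D3(BJ)/def2-SVP. The two other levels, M06-2X/6-31G(d) and M06-2X/6-311+G(d,p), are single points on those geometries.

B: Then three questions are open. How high is this saddle point at each level? How far apart do the levels put it? And what sign does the reaction energy take at each one?

A: The setting, unless another is named: electronic energy, B3LYP-D3(BJ)/def2-SVP, the gas phase, with a barrier measured from the reactant at its lowest located minimum.

B: Take the shifts ahead of the barriers.

A: From B3LYP-D3(BJ)/def2-SVP to M06-2X/6-31G(d)//B3LYP-D3(BJ)/def2-SVP the barrier, counted from the reactant at its lowest located minimum, rises by 7.8 kcal/mol; both barriers are in electronic energy in the gas phase.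

B: And the other one?

A: From B3LYP-D3(BJ)/def2-SVP to M06-2X/6-311+G(d,p)//B3LYP-D3(BJ)/def2-SVP the barrier, counted from the reactant at its lowest located minimum, rises by 6.7 kcal/mol; both barriers are in electronic energy in the gas phase.

B: Now the barriers themselves, in that order, starting from the level of the geometry.

A: There the step has a barrier of 24.9 kcal/mol above the reactant at its lowest located minimum, in electronic energy at B3LYP-D3(BJ)/def2-SVP in the gas phase.

B: The next one?

A: Next comes a barrier of 32.7 kcal/mol above the reactant at its lowest located minimum, in electronic energy at M06-2X/6-31G(d)//B3LYP-D3(BJ)/def2-SVP in the gas phase.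

B: And the remaining one?

A: The calculation closes the series with a barrier of 31.6 kcal/mol above the reactant at its lowest located minimum, in electronic energy at M06-2X/6-311+G(d,p)//B3LYP-D3(BJ)/def2-SVP in the gas phase.

B: That leaves the two ends of the step, the reactant on one side, the alkene and the sulfenamide on the other. What lies between them?

A: The level of the geometry has a reaction energy of -0.3 kcal/mol between the separate, relaxed molecules of the two sides, in electronic energy at B3LYP-D3(BJ)/def2-SVP in the gas phase.

B: And the single points, in the same order?

A: The first of them brings a reaction energy of 2.7 kcal/mol between the separate, relaxed molecules of the two sides, in electronic energy at M06-2X/6-31G(d)//B3LYP-D3(BJ)/def2-SVP in the gas phase.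

A: The second brings a reaction energy of -0.9 kcal/mol between the separate, relaxed molecules of the two sides, in electronic energy at M06-2X/6-311+G(d,p)//B3LYP-D3(BJ)/def2-SVP in the gas phase. Outside that comparison, ωB97M-V/def2-TZVP, which benchmarks usually find more accurate, gives this step a barrier of 35.9 kcal/mol and a reaction energy of +3.8 kcal/mol on the same geometries. In electronic energy the step is therefore uphill, not downhill.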